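Start with the groups at the reacting atoms, as drawn: `Fc1ccc(/[CH:5]=[CH:1]/[CH2:6][B:4]2OCCO2)cc1>>Fc1ccc([C@H:5]([CH:1]=[CH2:6])[B:4]2OCCO2)cc1`. On the left, C5 bears a para-fluorophenyl ring and one hydrogen, C1 bears one hydrogen, and C6 is a methylene carbon bearing B4. The step drawn here, read from left to right, is a 1,3-borotropic shift of an allylboron compound.

Notes on the reactant: C5, C1 and C6 form a three-carbon chain, with the double bond between C5 and C1 drawn trans, the aryl ring on one side and C6 on the other. The fluorine stands para to the ring carbon joined to C5. B4 is the boron of a five-membered ring made of boron, two oxygens and two methylene carbons, with both oxygens joined directly to B4. That ring has no substituents, and neither it nor the aryl ring takes part in the bond changes.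

Four bonds change, all among C5, C1, C6 and B4. B4-C6 breaks and B4-C5 forms, so boron ends up on the carbon at the other end of the chain. C6-C1 rises to a double bond, and C1-C5 drops to a single bond. No hydrogen changes place: C5 and C1 keep one each, and C6 keeps two.

New in the product are the B4-C5 bond and a terminal double bond between C1 and C6. C5 is now a saturated carbon bearing the aryl ring, boron, hydrogen and C1, four different groups, and it is drawn with one definite configuration. B4 bears two oxygens and one carbon on each side of the arrow.

Counted from the reactant at its lowest located minimum: electronic energies, gas phase, geometries from B3LYP-D3(BJ)/def2-SVP throughout. Between B3LYP-D3(BJ)/def2-SVP and B3LYP-D3(BJ)/def2-TZVP this step's barrier moves by +2.3 kcal/mol: from 42.1 kcal/mol to 44.4 kcal/mol. The 49 steps of its class computed alike show +2.2 kcal/mol in the median for that change, eight of ten between +1.6 kcal/mol and +2.6 kcal/mol: this step lies inside that span. For a next step of this class computed alike: add the class's median to the barrier at B3LYP-D3(BJ)/def2-SVP and allow for 0.6 kcal/mol: in eight of ten or more of these steps the sum lay that near the barrier at B3LYP-D3(BJ)/def2-TZVP. On this step itself 42.1 kcal/mol with the median added gives 44.3 kcal/mol, 0.1 kcal/mol from the 44.4 kcal/mol at B3LYP-D3(BJ)/def2-TZVP: within that allowance; with nothing added the two barriers lie 2.3 kcal/mol apart; this step is one of the 49 steps counted.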